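Which bonds have to be made and broken in `C=[C:5](C)[CH:1](C[C:6](O)=[O:4])[NH2:3]>>[H]/[N:3]=[CH:1]/C[C:6](O)([OH:4])[C:5](=C)C`, and what barrier does the calculation give for that change?

A carbon-carbon bond forms, a hydrogen-oxygen bond forms, a carbon-carbon bond breaks, a hydrogen-nitrogen bond breaks, a carbon-nitrogen single bond becomes a double bond and a carbon-oxygen double bond becomes a single bond: this pattern the step shares with the other members of its class, steps that start from one molecule, all from a public data set, all recomputed alike. Membership goes by the changing bonds and by which of them share an atom, not by what else the molecule bears; the largest member has 10 non-hydrogen atoms.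

The two bonds to be made are C6-C5 and O4-H3, and the two to be broken are C1-C5 and N3-H3. The reactant is an open-chain carboxylic acid with an amino group. C1 is a carbon with one hydrogen, and it bears the amino nitrogen N3, the alkene carbon C5 and a methylene group. That methylene group links C1 to C6, the acid carbon, which bears the double-bonded O4 and a hydroxyl group. C5 carries a methylene end through its double bond and a methyl group. N3 carries two hydrogens, and one of them is H3. The alkene carbon C5 passes from C1 to C6, and H3 passes from N3 to O4. C1-N3 rises to a double bond and C6-O4 drops to a single bond. At the saddle point the reacting atoms C5, C1, N3, H3, O4 and C6 form a ring of six atoms. The product is an imine whose C1 bears one hydrogen and whose N3 bears one hydrogen, and its C6 bears two hydroxyl groups and C5.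

Both barriers are electronic energies in the gas phase, counted from the minimum at the reactant end of the path, on geometries from B3LYP-D3(BJ)/def2-SVP. This step's barrier is 75.7 kcal/mol at M06-2X/def2-TZVP and 75.5 kcal/mol at ωB97M-V/def2-TZVP: it moves by -0.2 kcal/mol. Over 60 steps of the class, computed alike, that change has a median of +0.2 kcal/mol; its middle eight tenths run from -0.9 kcal/mol to +2.9 kcal/mol: this step lies inside that span. A small median move, +0.2 kcal/mol: the allowance is what to mind; what carries over to a next step computed alike is the barrier at M06-2X/def2-TZVP plus the class's median, with an allowance of 2.7 kcal/mol, as an estimate of the barrier at ωB97M-V/def2-TZVP: the sum lay that near in eight of ten or more of the steps counted. Taken as it is, this step's barrier at M06-2X/def2-TZVP misses the one at ωB97M-V/def2-TZVP by 0.2 kcal/mol; adding the median gives 75.9 kcal/mol and leaves 0.4 kcal/mol: within the allowance; for this one step adding the median widens the miss. The 60 steps counted include this step.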